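The question: how high are the barrier and the reaction energy of the step below at each of six levels of theory, when all six use the same optimised structures?

On the left of `C/[N:7]=[N+:9](\C)[N-:1]c1cccc(Cl)c1.Br[C:2]#[CH:5]>>C[N:7]1[N:9](C)[N:1](c2cccc(Cl)c2)[C:2](Br)=[CH:5]1`, N7 carries a methyl group and is doubly bonded to N9, which carries the second methyl group and the formal positive charge. N1 carries the formal negative charge and a phenyl ring with chlorine at the meta position. On the other partner, C2 bears the bromine and C5 bears a hydrogen. The drawing shows that N7-C5 forms and N1-C2 forms. N7-N9 drops to a single bond, and C5-C2 is drawn triple on the left and double on the right.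

The step drawn here, read from left to right, is a 1,3-dipolar cycloaddition of an azimine to an alkyne.

At the saddle point the reacting atoms form a ring of five atoms. That saddle point and the minima on both sides were optimised at B3LYP-D3(BJ)/def2-SVP, and each of the five other levels is a single point on those structures. What does each of these five levels do to the barrier? What barrier and what reaction energy belong to each level?

The level is B3LYP-D3(BJ)/def2-SVP in the gas phase and the energies are given in electronic energy, unless something else is named; a barrier is counted from the separated molecules.

Start with the two levels that share a basis set and differ in functional. Set against B3LYP-D3(BJ)/def2-SVP, B3LYP/6-31G(d)//B3LYP-D3(BJ)/def2-SVP raises the barrier, counted from the separated molecules, by 8.0 kcal/mol, both in electronic energy in the gas phase. Set against B3LYP-D3(BJ)/def2-SVP, M06-2X/6-31G(d)//B3LYP-D3(BJ)/def2-SVP raises the barrier, counted from the separated molecules, by 1.6 kcal/mol, both in electronic energy in the gas phase.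

Next comes a pair with one functional and two basis sets. Set against B3LYP-D3(BJ)/def2-SVP, ωB97X-D/def2-SVP//B3LYP-D3(BJ)/def2-SVP raises the barrier, counted from the separated molecules, by 2.9 kcal/mol, both in electronic energy in the gas phase. Set against B3LYP-D3(BJ)/def2-SVP, ωB97X-D/def2-TZVP//B3LYP-D3(BJ)/def2-SVP raises the barrier, counted from the separated molecules, by 7.0 kcal/mol, both in electronic energy in the gas phase.

The remaining level keeps the basis set of the one before it and has a functional of its own. Set against B3LYP-D3(BJ)/def2-SVP, ωB97M-V/def2-TZVP//B3LYP-D3(BJ)/def2-SVP raises the barrier, counted from the separated molecules, by 4.6 kcal/mol, both in electronic energy in the gas phase.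

Now the barriers themselves, in the same order. The reference for all five shifts is a barrier of 8.2 kcal/mol in electronic energy above the separated molecules at B3LYP-D3(BJ)/def2-SVP in the gas phase. The first level of the opening pair has a barrier of 16.2 kcal/mol in electronic energy above the separated molecules at B3LYP/6-31G(d)//B3LYP-D3(BJ)/def2-SVP in the gas phase. Its partner has a barrier of 9.8 kcal/mol in electronic energy above the separated molecules at M06-2X/6-31G(d)//B3LYP-D3(BJ)/def2-SVP in the gas phase. The second pair begins with a barrier of 11.2 kcal/mol in electronic energy above the separated molecules at ωB97X-D/def2-SVP//B3LYP-D3(BJ)/def2-SVP in the gas phase. It continues with a barrier of 15.2 kcal/mol in electronic energy above the separated molecules at ωB97X-D/def2-TZVP//B3LYP-D3(BJ)/def2-SVP in the gas phase. The remaining level has a barrier of 12.9 kcal/mol in electronic energy above the separated molecules at ωB97M-V/def2-TZVP//B3LYP-D3(BJ)/def2-SVP in the gas phase.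

What remains is the energy of the whole step, from the two separate partners to the product, taken in the same order. The reference here is a reaction energy in electronic energy between the separate, relaxed molecules of the two sides at B3LYP-D3(BJ)/def2-SVP in the gas phase that comes to -69.3 kcal/mol. The opening pair has a reaction energy in electronic energy between the separate, relaxed molecules of the two sides at B3LYP/6-31G(d)//B3LYP-D3(BJ)/def2-SVP in the gas phase that comes to -60.9 kcal/mol. Its partner has a reaction energy in electronic energy between the separate, relaxed molecules of the two sides at M06-2X/6-31G(d)//B3LYP-D3(BJ)/def2-SVP in the gas phase that comes to -73.3 kcal/mol. The second pair begins with a reaction energy in electronic energy between the separate, relaxed molecules of the two sides at ωB97X-D/def2-SVP//B3LYP-D3(BJ)/def2-SVP in the gas phase that comes to -75.6 kcal/mol. It continues with a reaction energy in electronic energy between the separate, relaxed molecules of the two sides at ωB97X-D/def2-TZVP//B3LYP-D3(BJ)/def2-SVP in the gas phase that comes to -66.5 kcal/mol. The series ends with a reaction energy in electronic energy between the separate, relaxed molecules of the two sides at ωB97M-V/def2-TZVP//B3LYP-D3(BJ)/def2-SVP in the gas phase that comes to -69.2 kcal/mol.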